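`Cl[C:2]([CH:4]=[CH2:6])=[CH2:5].Fc1cc(F)cc(C[CH:3]=[O:9])c1`

I have to make two bonds, C5-C3 and C6-O9, in `Cl[C:2]([CH:4]=[CH2:6])=[CH2:5].Fc1cc(F)cc(C[CH:3]=[O:9])c1>>Fc1cc(F)cc(C[C@H:3]2[CH2:5][C:2](Cl)=[CH:4][CH2:6][O:9]2)c1`. C5 and C6 are the two methylene ends of the diene `[CH2:6]=[CH:4][C:2](=[CH2:5])Cl`. C2 carries the chlorine, and C4 bears one hydrogen. C3 is the aldehyde carbon of `[O:9]=[CH:3]Cc1cc(F)cc(F)c1`, and O9 is its oxygen. I count the rest of the change. C3-O9 drops to a single bond. C5-C2 drops to a single bond. C4-C6 drops to a single bond. C2-C4 rises to a double bond. The product `Fc1cc(F)cc(C[C@H:3]2[CH2:5][C:2](Cl)=[CH:4][CH2:6][O:9]2)c1` then has a six-membered ring of O9, C3, C5, C2, C4 and C6, with the chlorine still on C2.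

The step drawn here, read from left to right, is a hetero-Diels-Alder reaction of a diene with a heterodienophile.

Now the level. I take the saddle point and the minima on both sides as optimised at B3LYP-D3(BJ)/def2-SVP in the gas phase. At that saddle point the reacting atoms form a ring of six atoms, and the shape is endo. The other two levels are single points on those same geometries. What does M06-2X/6-31G(d) do to the barrier on these structures? And what does ωB97X-D/def2-SVP do? I fix the convention now. Unless something else is named, barriers are counted from the separated molecules and given in electronic energy, in the gas phase, at B3LYP-D3(BJ)/def2-SVP.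

I keep the geometries and take one level at a time. From B3LYP-D3(BJ)/def2-SVP to M06-2X/6-31G(d)//B3LYP-D3(BJ)/def2-SVP the barrier, counted from the separated molecules, rises by 3.5 kcal/mol; both barriers are in electronic energy in the gas phase. I move on to the remaining level. From B3LYP-D3(BJ)/def2-SVP to ωB97X-D/def2-SVP//B3LYP-D3(BJ)/def2-SVP the barrier, counted from the separated molecules, rises by 3.7 kcal/mol; both barriers are in electronic energy in the gas phase. That settles the shifts. For the barriers themselves, level after level on the same structures (the saddle point and the minima on both sides, from B3LYP-D3(BJ)/def2-SVP), the barrier in electronic energy above the separated molecules in the gas phase reads 16.7 kcal/mol at B3LYP-D3(BJ)/def2-SVP, 20.2 kcal/mol at M06-2X/6-31G(d) and 20.4 kcal/mol at ωB97X-D/def2-SVP.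

The product side is still open. What energy does the whole step carry, from the starting molecules to the ring? I start where the geometries were found: the step has a -29.8 kcal/mol reaction energy at B3LYP-D3(BJ)/def2-SVP in the gas phase, in electronic energy, between the separate, relaxed molecules of the two sides. Next comes a -36.5 kcal/mol reaction energy at M06-2X/6-31G(d)//B3LYP-D3(BJ)/def2-SVP in the gas phase, in electronic energy, between the separate, relaxed molecules of the two sides. Last comes a -35.5 kcal/mol reaction energy at ωB97X-D/def2-SVP//B3LYP-D3(BJ)/def2-SVP in the gas phase, in electronic energy, between the separate, relaxed molecules of the two sides.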